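The question is how high the barrier lies and what the transition state looks like in the step `[CH2:8]=[CH2:1].C/[N:5]=[N+:2](\[O-])[N:3](C)N>>C[N:5]([CH2:1][CH2:8][N:3](C)N)[N:2]=O`.

The forecaster thought of a single rearrangement in which the alkene would insert across the nitrogen framework. Partner A is `C/[N:5]=[N+:2](\[O-])[N:3](C)N`, which bears N2, N3 and N5, and partner B is `[CH2:8]=[CH2:1]`, which bears C1 and C8. As drawn, N5 carries a methyl group and is doubly bonded to N2, which bears the oxygen and is singly bonded to N3. N3 carries a methyl group and an amino group. In the product, C1-N5 and C8-N3 are new bonds, N3-N2 is lost, C1-C8 and N5-N2 drop to single bonds and the bond from N2 to the oxygen rises to a double bond. The two carbons of ethylene now bridge N5 and N3, and N5 bears the nitroso group.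

The forecaster reasoned that ethylene carried no activating group, so neither of its ends would be polarised toward the nitrogen framework. It argued that a strong pi bond would have to be sacrificed while N3-N2 stretched in the same motion. It pictured a roughly cyclic arrangement of atoms with partial bonds at both carbons. The forecaster judged that the new nitroso group and the relief of charge separation would help the overall energy balance but would not greatly lower the saddle. From these arguments the forecaster inferred a figure for the barrier.

For the geometry, the forecaster expected the two carbon-nitrogen bonds to be somewhat uneven because N5 would be the more nucleophilic terminus. It guessed a length for C1-N5 from this. N3-N2 should be appreciably stretched from its starting value and not yet broken. The forecaster reasoned that the bonds would be partly formed and partly broken at the saddle, with the strong pi bond forcing it along the coordinate. It concluded that the position would be central.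

On the side of the calculation, the level is M06-2X/def2-TZVP//B3LYP-D3(BJ)/def2-SVP in the gas phase and the energies are given in electronic energy, unless something else is named; a barrier is counted from the complex of the two partners. The path has a single stage, and its saddle point carries a single imaginary frequency of 453i cm-1. The step costs a barrier of 40.0 kcal/mol in electronic energy above the complex of the two partners at M06-2X/def2-TZVP//B3LYP-D3(BJ)/def2-SVP in the gas phase. The blind forecast of 36.0 kcal/mol for the barrier in electronic energy above the complex of the two partners at M06-2X/def2-TZVP//B3LYP-D3(BJ)/def2-SVP in the gas phase was 4.0 kcal/mol too low. The overall balance is a reaction energy of -38.0 kcal/mol in electronic energy between the minima at the two ends of the path at M06-2X/def2-TZVP//B3LYP-D3(BJ)/def2-SVP in the gas phase.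

Among the carbon-nitrogen bonds, the path has C1-N5 at 1.46 Å at the product end of the path and C1-N5 at 1.75 Å at the transition state. The forecast of 2.05 Å for C1-N5 was 0.30 Å too long. The partner bond on N3 comes with C8-N3 at 1.46 Å at the product end of the path and C8-N3 at 2.18 Å at the transition state. On the nitrogen-nitrogen side, the computed path has N3-N2 at 1.42 Å at the reactant end of the path and N3-N2 at 1.40 Å at the transition state. The forecast of 1.95 Å for N3-N2 was 0.55 Å too long.

For the remaining questions, by bond order is meant the Wiberg bond order in the IAO basis, by charge the IAO charge, at B3LYP-D3(BJ)/def2-SVP. Between the two molecules, partner B has given up 0.05 e of charge at the transition state, and partner A has taken up 0.05 e of charge at the transition state. The optimised structure carries a C1-N5 bond order of 0.64 at the transition state and a C8-N3 bond order of 0.32. Alongside these stand an N3-N2 bond order of 1.01 and a C1-C8 bond order of 1.34. In the motion across the saddle point, of the stretching of the three forming and breaking bonds in the imaginary mode, C1-N5 makes up 74%, and of the stretching of the three forming and breaking bonds in the imaginary mode, N3-N2 makes up 0%. C1-N5 has covered 66% of the way to its product bond order at the transition state, and C8-N3 has covered 31% of the way to its product bond order. N3-N2 has covered -6% of the way to its product bond order. The three forming and breaking bonds have made 30% of their change in bond order on average. On the position of the saddle point, the blind forecast that the transition state would be central does not hold: the saddle point is early.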